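The 4-methoxyphenyl member: `COc1ccc(/[CH:6]=[CH:9]/[CH2:8][B:1](Cl)Cl)cc1>>COc1ccc([C@@H:6]([CH:9]=[CH2:8])[B:1](Cl)Cl)cc1`

The trimethylsilyl member: `C[Si](C)(C)/[CH:6]=[CH:9]/[CH2:8][B:1](Cl)Cl>>C[Si](C)(C)[C@H:6]([CH:9]=[CH2:8])[B:1](Cl)Cl`

Taken from left to right as drawn, the one reaction is a 1,3-borotropic shift of an allylboron compound and so is the other.

Same in both: the three chain carbons C6, C9 and C8, and the boron B1 with its two chlorines. The left-hand side of each reaction is one molecule with B1 bonded to C8, the methylene end of the chain, and a double bond between C9 and C6. The right-hand side is also one molecule, now with B1 bonded to C6 and a vinyl unit made of C9 and C8. The right-hand side has the new bond B1-C6, and B1-C8 is gone. C9-C6 drops to a single bond, and C8-C9 rises to a double bond. The one changed group is the substituent on C6: a 4-methoxyphenyl group, attached through a ring carbon, in the 4-methoxyphenyl member; a trimethylsilyl group, attached through silicon, in the trimethylsilyl member. On both sides it stands directly on an atom whose bonds change. On the left-hand side, C6 is the alkene carbon three bonds away from B1, through C8 and C9. On the right-hand side, the group and B1 share C6, which also carries C9 and one hydrogen.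

The four numbers rest on the structures optimised at B3LYP-D3(BJ)/def2-SVP; two reaction energies within 1.0 kcal/mol of each other are too close to call; otherwise the more negative one is named as the lower; either member's reaction energy is a difference between the reactant and the product, each at its lowest located minimum: right-hand side less left-hand side; only the level changes; the reaction energies stay electronic and in the gas phase.

The 4-methoxyphenyl member's reaction energy at B3LYP/def2-SVP amounts to 8.7 kcal/mol, the trimethylsilyl member's to -1.5 kcal/mol; the trimethylsilyl member's reaction energy is the lower of the two, by 10.2 kcal/mol.

Taken at B3LYP-D3(BJ)/def2-SVP, the reaction energy is 6.3 kcal/mol in the 4-methoxyphenyl member's case and -5.6 kcal/mol in the trimethylsilyl member's; the trimethylsilyl member's reaction energy is the lower of the two, by 11.9 kcal/mol.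

The difference, the trimethylsilyl member's reaction energy less the 4-methoxyphenyl member's, is itself a reaction energy: that of a formal exchange, the trimethylsilyl member's reaction run forwards and the 4-methoxyphenyl member's run backwards.

Between B3LYP/def2-SVP and B3LYP-D3(BJ)/def2-SVP the shifts in reaction energy are -2.4 kcal/mol for the 4-methoxyphenyl member, -4.1 kcal/mol for the trimethylsilyl member; with its sign, the difference is -10.2 kcal/mol before and -11.9 kcal/mol after the change, 1.7 kcal/mol apart.

The count for this class covers 89 pairs built from 90 reactions: the median sizes are 2.2 kcal/mol for the shift of a reaction energy and 1.5 kcal/mol for the change of a difference; in eight pairs out of ten the change stays at 2.3 kcal/mol or less; a lower member can be named at B3LYP/def2-SVP in 69 pairs: at B3LYP-D3(BJ)/def2-SVP the same member is lower in 67, the other in none, and the call is too close in 2; this pair was itself counted.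

If the pair is a new one of this class, take the difference as it stands at B3LYP/def2-SVP and use that value at B3LYP-D3(BJ)/def2-SVP: eight pairs out of ten stay within 2.3 kcal/mol; of the 69 ranked pairs the ranking survives in 67; the 1.5 kcal/mol of a difference compares with 2.2 kcal/mol for a reaction energy on its own: larger, though not double; agreement between the two settings is counted; the accuracy of either level is a separate matter.

For this pair the rule is off by 1.7 kcal/mol, a miss within the 2.3 kcal/mol that covers eight pairs in ten; at B3LYP/def2-SVP as at B3LYP-D3(BJ)/def2-SVP, the lower reaction energy belongs to the trimethylsilyl member.

How often such an estimate holds was counted on some computed cases of the class; for further cases it may hold less often.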